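`[N-:5]=[N+:9]=[N-:2].CC(C)[CH2:8][S+:4](C)C`

C8 is a methylene carbon with an isopropyl group on one side and S4 on the other. S4 carries two methyl groups and a formal positive charge, which makes it a sulfonium centre. The other partner is three nitrogens in a row, N5, N9 and N2, with one negative charge overall.

Drawn out, the step is `[N-:5]=[N+:9]=[N-:2].CC(C)[CH2:8][S+:4](C)C>>CC(C)[CH2:8][N:5]=[N+:9]=[N-:2].C[S:4]C`.

As drawn, from left to right, this step is a bimolecular nucleophilic substitution at an onium salt by an anion.

N5-C8 forms and C8-S4 breaks. Two neutral molecules come out, `CC(C)CN=[N+]=[N-]` and `CSC`.

What height of barrier should a chemist look for here? From the structures one would expect N5 to attack C8 from the back side. The forecaster thought the branch next to C8 would get in the way of that approach and raise the barrier, but it should not slow the reaction severely. It expected the sulfonium group to leave easily since the departing sulfur would become a neutral sulfide. Azide should be a strong nucleophile, though the surrounding medium should mute it somewhat. For the two ends of the step, the forecaster reasoned that an anion and a cation combining into two neutral molecules should be clearly downhill. It also expected a carbon-nitrogen bond made at the expense of a weaker carbon-sulfur bond to help. The forecaster argued that the lost solvation of both ions should offset a large part of that drive.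

Unless something else is named, an energy here is an electronic energy at ωB97M-V/def2-TZVP on geometries from B3LYP-D3(BJ)/ma-def2-SVP (with p functions on hydrogen) in a conductor-like polarizable continuum model of acetonitrile and a barrier is counted from the separated molecules; the geometries were optimised in that medium too.

On that footing the step faces a barrier that comes to 21.7 kcal/mol above the separated molecules, in electronic energy at ωB97M-V/def2-TZVP//B3LYP-D3(BJ)/ma-def2-SVP (with p functions on hydrogen) in a conductor-like polarizable continuum model of acetonitrile.

The blind forecast of 20.0 kcal/mol for the barrier in electronic energy above the separated molecules at ωB97M-V/def2-TZVP//B3LYP-D3(BJ)/ma-def2-SVP (with p functions on hydrogen) in a conductor-like polarizable continuum model of acetonitrile proved 1.7 kcal/mol too low, which counts as a hit.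

That bare figure is only the first of several honest ways to quote the same saddle point. Next in line stands a barrier that comes to 20.9 kcal/mol above the separated molecules, in electronic energy with zero-point energy at ωB97M-V/def2-TZVP//B3LYP-D3(BJ)/ma-def2-SVP (with p functions on hydrogen) in a conductor-like polarizable continuum model of acetonitrile. The enthalpy of activation is the heat needed at constant pressure to take the starting molecules up to the transition state. For this step the books show a barrier that comes to 21.2 kcal/mol above the separated molecules, in enthalpy at ωB97M-V/def2-TZVP//B3LYP-D3(BJ)/ma-def2-SVP (with p functions on hydrogen) in a conductor-like polarizable continuum model of acetonitrile.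

Moving on to free energy, the step shows a barrier that comes to 28.6 kcal/mol above the separated molecules, in free energy (harmonic, 1 atm) at ωB97M-V/def2-TZVP//B3LYP-D3(BJ)/ma-def2-SVP (with p functions on hydrogen) in a conductor-like polarizable continuum model of acetonitrile. The low vibrations can be handled another way, and that treatment brings a barrier that comes to 30.0 kcal/mol above the separated molecules, in free energy (low modes after Grimme, 1 atm) at ωB97M-V/def2-TZVP//B3LYP-D3(BJ)/ma-def2-SVP (with p functions on hydrogen) in a conductor-like polarizable continuum model of acetonitrile. The standard state is the last choice to make. Changing it turns the harmonic value into a barrier that comes to 26.7 kcal/mol above the separated molecules, in free energy (harmonic, 1 M) at ωB97M-V/def2-TZVP//B3LYP-D3(BJ)/ma-def2-SVP (with p functions on hydrogen) in a conductor-like polarizable continuum model of acetonitrile. The same change takes the low-mode value to a barrier that comes to 28.1 kcal/mol above the separated molecules, in free energy (low modes after Grimme, 1 M) at ωB97M-V/def2-TZVP//B3LYP-D3(BJ)/ma-def2-SVP (with p functions on hydrogen) in a conductor-like polarizable continuum model of acetonitrile.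

The other question is where the count starts. The second possible zero is the complex of the two partners, the minimum at the reactant end of the path. Counted from there, the step shows a barrier that comes to 26.7 kcal/mol above the complex of the two partners, in electronic energy at ωB97M-V/def2-TZVP//B3LYP-D3(BJ)/ma-def2-SVP (with p functions on hydrogen) in a conductor-like polarizable continuum model of acetonitrile. From the same complex the low-mode free energy gives a barrier that comes to 25.1 kcal/mol above the complex of the two partners, in free energy (low modes after Grimme, 1 atm) at ωB97M-V/def2-TZVP//B3LYP-D3(BJ)/ma-def2-SVP (with p functions on hydrogen) in a conductor-like polarizable continuum model of acetonitrile.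

Counted from the complex of the two partners the barrier in electronic energy at B3LYP-D3(BJ)/ma-def2-SVP (with p functions on hydrogen) in a conductor-like polarizable continuum model of acetonitrile is 5.1 kcal/mol higher than counted from the separated molecules.

The depth of the complex is no sharp number here: in a double-zeta basis close partners borrow each other's basis functions, and that lowers both the complex and the transition state by a few kcal/mol against the separated molecules.

That leaves the product end of the path, where the alkyl azide and the sulfide have formed. The step has a reaction energy that comes to -11.7 kcal/mol between the minima at the two ends of the path, in electronic energy at ωB97M-V/def2-TZVP//B3LYP-D3(BJ)/ma-def2-SVP (with p functions on hydrogen) in a conductor-like polarizable continuum model of acetonitrile. The same minima show a reaction energy that comes to -11.2 kcal/mol between the minima at the two ends of the path, in electronic energy at B3LYP-D3(BJ)/ma-def2-SVP (with p functions on hydrogen) in a conductor-like polarizable continuum model of acetonitrile. The step also has a reaction energy that comes to -13.8 kcal/mol between the separate, relaxed molecules of the two sides, in electronic energy at ωB97M-V/def2-TZVP//B3LYP-D3(BJ)/ma-def2-SVP (with p functions on hydrogen) in a conductor-like polarizable continuum model of acetonitrile.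

For the overall energy change, the blind forecast of -15.0 kcal/mol for the reaction energy in electronic energy between the separate, relaxed molecules of the two sides at ωB97M-V/def2-TZVP//B3LYP-D3(BJ)/ma-def2-SVP (with p functions on hydrogen) in a conductor-like polarizable continuum model of acetonitrile proved 1.2 kcal/mol too low, which counts as a hit.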